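`O=S(=O)(c1ccccc1)[N:7]=[N+:3]=[N-:9].C/[CH:8]=[CH:2]\[N+](=O)[O-]`

Where do N7-C2 and N9-C8 come from, the two bonds you have to make here? From this reaction: `O=S(=O)(c1ccccc1)[N:7]=[N+:3]=[N-:9].C/[CH:8]=[CH:2]\[N+](=O)[O-]>>C[C@H:8]1[N:9]=[N:3][N:7](S(=O)(=O)c2ccccc2)[C@H:2]1[N+](=O)[O-]`. As drawn, from left to right, this step is a 1,3-dipolar cycloaddition of an azide to an alkene.

What are you holding on the left? One partner is benzenesulfonyl azide: a chain of three nitrogens, N7, N3 and N9, with the phenylsulfonyl group on N7. As drawn, N3 carries a formal plus charge and N9 a formal minus charge. The other partner is a nitroalkene with its double bond between C2 and C8. The nitro group stands on C2 and the methyl group on C8, and the two are cis across that double bond.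

What do you find on the right? One molecule, a triazoline, with a ring of five atoms: C2, C8, N9, N3 and N7. How many atoms have you lost? None: every atom of both partners is in the product, and no small molecule is left over. Which end of the azide bonds to which carbon? N7, the nitrogen with the sulfonyl group, bonds to C2, the carbon with the nitro group. N9, the terminal nitrogen, bonds to C8, the carbon with the methyl group.

And what is gone? No bond is lost outright. C2-C8 drops to a single bond, and N7-N3 drops to a single bond. The formal charges on N3 and N9 are gone as well. C2 and C8 are now stereocentres, each with one hydrogen, and as drawn the methyl and nitro groups are cis on the ring.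

In this class two molecules become one; energies, geometries and harmonic frequencies alike come from B3LYP-D3(BJ)/def2-SVP, gas phase; for both reaction energies the reactant side's energy is taken off the product side's: a difference between the separate, relaxed molecules of the two sides; 298.15 K, every species an ideal gas at 1 atm. This step's reaction energy is -29.4 kcal/mol in electronic energy and -10.6 kcal/mol in free energy: a correction of +18.8 kcal/mol. By itself the entropy term is +16.1 kcal/mol: of two molecules' translation and rotation only one molecule's is left in the product; zero-point energy and thermal enthalpy make up the other +2.7 kcal/mol of the correction. Over all 22,021 computed steps in which two molecules become one, whatever their class, none larger than 28 non-hydrogen atoms, the middle one of the corrections is +18.1 kcal/mol; four in five stay between +16.1 kcal/mol and +19.7 kcal/mol; without a class to go by, the estimate is the electronic reaction energy plus 18.1 kcal/mol, give or take 2.0 kcal/mol. That count is mostly of cycloadditions, though, and a whole class of any kind can lie outside its margin, often at about 15 kcal/mol. For the 636 steps counted in this class alone the correction has a median of +17.5 kcal/mol and spans +16.6 kcal/mol to +18.5 kcal/mol in four cases of five; the step told here stands over that range. The reaction energy in free energy of a further step of this class is estimated by its electronic reaction energy plus 17.5 kcal/mol, the margin being 1.0 kcal/mol, as far as that range reaches from the median; a margin here is on the correction alone, not on the reaction energy's own accuracy. Here the rule by the count of molecules yields -11.3 kcal/mol and the calculation -10.6 kcal/mol: a gap of 0.7 kcal/mol, inside that rule's margin of 2.0 kcal/mol. The class's rule on this step: -29.4 kcal/mol plus 17.5 kcal/mol gives -11.9 kcal/mol, 1.3 kcal/mol from the computed -10.6 kcal/mol, outside the class's margin of 1.0 kcal/mol; the nearer estimate is the coarser one.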